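Exam question: trace the reaction `CC[C@@H:2]1[CH2:3][C:1](c2ccccc2)=[N:6]1>>CC/[CH:2]=[N:6]/[C:1](c1ccccc1)=[CH2:3]` along its path and state where its transition state lies, how high its barrier stands and how its bonds change.

Start at the reactant end of the path, where the bonds stand as drawn in `CC[C@@H:2]1[CH2:3][C:1](c2ccccc2)=[N:6]1`. This molecule is a four-membered ring of three carbons and one nitrogen, with a phenyl group and an ethyl group on it. C1 carries the phenyl group and is joined to N6 by a double bond and to C3 by a single bond. C2 carries the ethyl group and a hydrogen, and is joined by single bonds to C3 and N6. C3 is a methylene group that bridges C1 and C2. C2 is also the one stereocentre of the molecule.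

The product `CC/[CH:2]=[N:6]/[C:1](c1ccccc1)=[CH2:3]` is an open chain on which the phenyl group stays at C1. C3 is now a terminal methylene group on C1, N6 stands between C1 and C2, and C2 carries the ethyl group and one hydrogen. This structure has no stereocentre. Reading the two structures side by side gives the changes. C3-C2 breaks. C3-C1 rises to a double bond. N6-C2 rises to a double bond. C1-N6 drops to a single bond. One bond breaks, none forms, and the four-membered ring is gone. The step drawn here, read from left to right, is a four-electron ring opening of a 1-azetine.

For the answer, what follows is electronic energy at B3LYP-D3(BJ)/def2-SVP in the gas phase wherever nothing else is named, with each barrier counted from the minimum at the reactant end of the path. Also, by bond order is meant the Wiberg bond order in the IAO basis, by charge the IAO charge.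

The bond to watch is C3-C2, the one that breaks. Look at C3 and C2 on the climb: at 25% of the stretch of the path in which the bonds change the electronic energy at B3LYP-D3(BJ)/def2-SVP in the gas phase is 30.3 kcal/mol above the minimum at the reactant end of the path, with C3-C2 at 2.01 Å (bond order 0.75).

Where does the transition state lie? The transition state comes at 36% of the stretch of the path in which the bonds change. Judged by how far the bond changes have come, the transition state is central.

How high does it stand? The transition state carries a 33.0 kcal/mol barrier in electronic energy above the minimum at the reactant end of the path at B3LYP-D3(BJ)/def2-SVP in the gas phase. A second level gives a 35.7 kcal/mol barrier in electronic energy above the minimum at the reactant end of the path at ωB97M-V/def2-TZVP//B3LYP-D3(BJ)/def2-SVP in the gas phase.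

How far along the path does C3-C2 reach the midpoint of its change? C3-C2 reaches half of its change at 38% of the stretch of the path in which the bonds change.

In how many stages do C3-C2, C3-C1, N6-C2 and C1-N6 change? Along the path the bonds change in one stage.

Back to the pair C3 and C2: at 98% of the stretch of the path in which the bonds change the electronic energy at B3LYP-D3(BJ)/def2-SVP in the gas phase is 12.0 kcal/mol above the minimum at the reactant end of the path, with C3-C2 at 2.60 Å (bond order 0.11).

At 98% of that stretch the path is not yet at its end: the energy there lies 15.4 kcal/mol above the minimum at the product end of the path. The calculation gives a reaction energy in electronic energy between the minima at the two ends of the path at B3LYP-D3(BJ)/def2-SVP in the gas phase that comes to -3.4 kcal/mol.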